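Look first at what the drawing holds: `CC(=O)Nc1c[c:5]([O:7][CH2:10][CH:1]=[CH2:8])[cH:9][cH:2][cH:6]1>>CC(=O)NC1=C[C:5](=[O:7])[C@H:9]([CH2:8][CH:1]=[CH2:10])[CH:2]=[CH:6]1`. On the left, ring carbon C5 carries O7, and O7 carries the allyl chain C10, C1, C8, with a double bond between C1 and C8. Next to C5 in the ring stands C9, which bears a hydrogen. The acetylamino group sits on a ring carbon that one unlabelled ring carbon separates from C5. On the right, C9 holds the chain through C8 and keeps its hydrogen, and O7 is doubly bonded to C5. So C9-C8 forms and O7-C10 breaks. C5-O7 rises to a double bond, C10-C1 rises to a double bond and C1-C8 drops to a single bond.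

As drawn, from left to right, this step is a Claisen-type [3,3]-sigmatropic rearrangement of an allyl vinyl or allyl aryl ether, sulfide or amine.

Which level produced the structures? The saddle point and the minima on both sides were optimised at B3LYP-D3(BJ)/def2-SVP, and every other level here is a single point on those geometries. At the saddle point, six of the eight labelled atoms form a ring of boat shape, and a bond that changes lies outside it.

What has to be known now? How high is the barrier at the level of the geometries, and how far does that number differ at each other level?

The setting, unless another is named: electronic energy, B3LYP-D3(BJ)/def2-SVP, the gas phase, with a barrier measured from the minimum at the reactant end of the path.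

For the height itself, the calculation gives a 36.5 kcal/mol barrier above the minimum at the reactant end of the path, in electronic energy at B3LYP-D3(BJ)/def2-SVP in the gas phase. Beside it stands a reaction energy that comes to 8.7 kcal/mol between the minima at the two ends of the path, in electronic energy at B3LYP-D3(BJ)/def2-SVP in the gas phase.

Can a sceptic rest on that one number? Take the single points in turn, one functional after another. The first yields a 38.6 kcal/mol barrier above the minimum at the reactant end of the path, in electronic energy at B3LYP/6-31G(d)//B3LYP-D3(BJ)/def2-SVP in the gas phase. Its counterpart for the two ends is a reaction energy that comes to 8.8 kcal/mol between the minima at the two ends of the path, in electronic energy at B3LYP/6-31G(d)//B3LYP-D3(BJ)/def2-SVP in the gas phase. How large is the shift? From B3LYP-D3(BJ)/def2-SVP to B3LYP/6-31G(d)//B3LYP-D3(BJ)/def2-SVP the barrier, counted from the minimum at the reactant end of the path, rises by 2.1 kcal/mol; both barriers are in electronic energy in the gas phase.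

What of the next functional, taken with two basis sets in turn? With the first basis set there is a 43.6 kcal/mol barrier above the minimum at the reactant end of the path, in electronic energy at M06-2X/6-311+G(d,p)//B3LYP-D3(BJ)/def2-SVP in the gas phase, along with a reaction energy that comes to 9.4 kcal/mol between the minima at the two ends of the path, in electronic energy at M06-2X/6-311+G(d,p)//B3LYP-D3(BJ)/def2-SVP in the gas phase. From B3LYP-D3(BJ)/def2-SVP to M06-2X/6-311+G(d,p)//B3LYP-D3(BJ)/def2-SVP the barrier, counted from the minimum at the reactant end of the path, rises by 7.1 kcal/mol; both barriers are in electronic energy in the gas phase.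

The second basis set brings a 45.0 kcal/mol barrier above the minimum at the reactant end of the path, in electronic energy at M06-2X/def2-TZVP//B3LYP-D3(BJ)/def2-SVP in the gas phase, along with a reaction energy that comes to 11.0 kcal/mol between the minima at the two ends of the path, in electronic energy at M06-2X/def2-TZVP//B3LYP-D3(BJ)/def2-SVP in the gas phase. From B3LYP-D3(BJ)/def2-SVP to M06-2X/def2-TZVP//B3LYP-D3(BJ)/def2-SVP the barrier, counted from the minimum at the reactant end of the path, rises by 8.5 kcal/mol; both barriers are in electronic energy in the gas phase.

Two levels remain to be checked. One has a 41.9 kcal/mol barrier above the minimum at the reactant end of the path, in electronic energy at ωB97X-D/6-311+G(d,p)//B3LYP-D3(BJ)/def2-SVP in the gas phase, along with a reaction energy that comes to 6.1 kcal/mol between the minima at the two ends of the path, in electronic energy at ωB97X-D/6-311+G(d,p)//B3LYP-D3(BJ)/def2-SVP in the gas phase. From B3LYP-D3(BJ)/def2-SVP to ωB97X-D/6-311+G(d,p)//B3LYP-D3(BJ)/def2-SVP the barrier, counted from the minimum at the reactant end of the path, rises by 5.4 kcal/mol; both barriers are in electronic energy in the gas phase.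

The other has a 43.6 kcal/mol barrier above the minimum at the reactant end of the path, in electronic energy at ωB97M-V/def2-TZVP//B3LYP-D3(BJ)/def2-SVP in the gas phase, along with a reaction energy that comes to 7.9 kcal/mol between the minima at the two ends of the path, in electronic energy at ωB97M-V/def2-TZVP//B3LYP-D3(BJ)/def2-SVP in the gas phase. From B3LYP-D3(BJ)/def2-SVP to ωB97M-V/def2-TZVP//B3LYP-D3(BJ)/def2-SVP the barrier, counted from the minimum at the reactant end of the path, rises by 7.1 kcal/mol; both barriers are in electronic energy in the gas phase.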